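`c1ccc([N+:5](=[CH2:9])[O-:3])cc1.CC[C:1]#[CH:6]>>CC[C:1]1=[CH:6][CH2:9][N:5](c2ccccc2)[O:3]1`

`C1CC1[N+:5](=[CH2:9])[O-:3].CC[C:1]#[CH:6]>>CC[C:1]1=[CH:6][CH2:9][N:5](C2CC2)[O:3]1`

Taken from left to right as drawn, each of the two reactions is a 1,3-dipolar cycloaddition of a nitrone to an alkyne.

The phenyl member and the cyclopropyl member start from the same alkyne, `CC[C:1]#[CH:6]`, in which a triple bond joins C1, the carbon bearing the ethyl group, to the terminal carbon C6. The other molecule on the left-hand side is the nitrone: `c1ccc([N+:5](=[CH2:9])[O-:3])cc1` in the phenyl member and `C1CC1[N+:5](=[CH2:9])[O-:3]` in the cyclopropyl member. In each nitrone, N5 carries a formal positive charge, O3 carries a formal negative charge, and a double bond joins N5 to the methylene carbon C9. The right-hand side holds a single molecule: `CC[C:1]1=[CH:6][CH2:9][N:5](c2ccccc2)[O:3]1` in the phenyl member and `CC[C:1]1=[CH:6][CH2:9][N:5](C2CC2)[O:3]1` in the cyclopropyl member. Each has a five-membered ring of O3, N5, C9, C6 and C1. Both reactions have the same bond changes. The new bonds are C9-C6 and O3-C1. C9-N5 drops to a single bond, C6-C1 drops to a double bond, and the formal charges on N5 and O3 are gone. The one group that is changed is the group on N5, phenyl in one member and cyclopropyl in the other. On each side of each reaction it sits on N5, an atom whose bonds change.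

Two reaction energies within 1.0 kcal/mol of each other are too close to call; otherwise the more negative one is named as the lower; the four reaction energies are electronic energies, computed for the gas phase; the four numbers rest on the structures optimised at B3LYP-D3(BJ)/def2-SVP; right-hand side less left-hand side, taken between the separate, relaxed molecules of the two sides: that is either member's reaction energy.

The reaction energies at B3LYP-D3(BJ)/def2-SVP are -56.2 kcal/mol (the phenyl member) and -51.3 kcal/mol (the cyclopropyl member); the two differ by 4.9 kcal/mol, with the phenyl member the lower.

At B3LYP-D3(BJ)/def2-TZVP, -47.8 kcal/mol is computed as the reaction energy of the phenyl member, -44.7 kcal/mol as that of the cyclopropyl member; the difference comes to 3.1 kcal/mol, and the lower value belongs to the phenyl member.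

The cyclopropyl member's reaction energy less the phenyl member's equals the energy of an exchange on paper, in which the cyclopropyl member's reaction runs forwards and the phenyl member's backwards.

The phenyl member's reaction energy shifts by +8.4 kcal/mol between B3LYP-D3(BJ)/def2-SVP and B3LYP-D3(BJ)/def2-TZVP; the cyclopropyl member's shifts by +6.6 kcal/mol; the difference was +4.9 kcal/mol and becomes +3.1 kcal/mol: a change of 1.8 kcal/mol.

Within the class (482 counted pairs from 461 reactions), a reaction energy shifts by 7.5 kcal/mol in the median, a difference by 0.6 kcal/mol (sizes only); eight in ten differences change by 1.1 kcal/mol at most; a lower member is named at B3LYP-D3(BJ)/def2-SVP in 315 pairs; at B3LYP-D3(BJ)/def2-TZVP that member stays lower in 285, gives way in none, and the call is too close in 30; the pairs counted for the class include this pair.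

For a pair of the class that was not counted, take the difference as it stands at B3LYP-D3(BJ)/def2-SVP and use that value at B3LYP-D3(BJ)/def2-TZVP: eight pairs out of ten stay within 1.1 kcal/mol; the lower member stays the lower in 285 of 315 pairs that can be ranked; single reaction energies are shifted at least twice as much, 7.5 kcal/mol against 0.6 kcal/mol in the median; the 1.1 kcal/mol reflects how the differences scatter, not how accurate either level is.

Carried over unchanged, this pair's difference would be off by 1.8 kcal/mol, outside the 1.1 kcal/mol allowed; the phenyl member stays the lower member, at B3LYP-D3(BJ)/def2-SVP and at B3LYP-D3(BJ)/def2-TZVP.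

How often such an estimate holds was counted on some computed cases of the class; for further cases it may hold less often.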